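`N#CC[N:9]=[N+:4]=[N-:1].c1cncc(C[C:6]#[CH:8])c1>>N#CC[n:9]1[n:4][n:1][c:6](Cc2cccnc2)[cH:8]1`

`N#CC[N:9]=[N+:4]=[N-:1].CCOC(=O)C[C:6]#[CH:8]>>CCOC(=O)C[c:6]1[n:1][n:4][n:9](CC#N)[cH:8]1`

The pair shown is made of two reactions of a single class: each time, from left to right as drawn, a 1,3-dipolar cycloaddition of an azide to an alkyne.

The same azide stands on the left-hand side of the 3-pyridyl member and of the ethoxycarbonyl member: `N#CC[N:9]=[N+:4]=[N-:1]`, a chain of N9, N4 and N1 with a cyanomethyl group on N9, a formal positive charge on N4 and a formal negative charge on N1. Beside it stands a terminal alkyne, `[CH:8]#[C:6]Cc1cccnc1` in the 3-pyridyl member and `[CH:8]#[C:6]CC(=O)OCC` in the ethoxycarbonyl member; in each, C8 carries the hydrogen and C6 carries a methylene group. The right-hand side is a single molecule, `N#CC[n:9]1[cH:8][c:6](Cc2cccnc2)[n:1][n:4]1` in the 3-pyridyl member and `CCOC(=O)C[c:6]1[cH:8][n:9](CC#N)[n:4][n:1]1` in the ethoxycarbonyl member. Each of these contains a five-membered ring of three nitrogen atoms and two carbon atoms. In both members the right-hand side has two bonds that the left-hand side does not have: N9-C8 and N1-C6. No bond is gone as drawn. The C8-C6 triple bond of the alkyne and N4-N1 of the azide chain are ring bonds on the right-hand side, where the formal charges on N4 and N1 are absent. One group is changed: the methylene carbon bears a 3-pyridyl ring in the 3-pyridyl member and an ethoxycarbonyl group in the ethoxycarbonyl member. On each side of the reaction that methylene carbon stands between the changed group and C6, so the group sits neither on an atom whose bonds change nor next to one.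

Reactants and products keep the structures optimised at B3LYP-D3(BJ)/def2-SVP, at whichever level their energy is computed; only the level changes; the reaction energies stay electronic and in the gas phase; both reaction energies are defined alike: the difference between the separate, relaxed molecules of the two sides, with the left-hand side subtracted; lower means further towards the negative; at 1.0 kcal/mol or less apart, two reaction energies are too close to call.

At B3LYP-D3(BJ)/def2-SVP the 3-pyridyl member shows a reaction energy of -75.4 kcal/mol, the ethoxycarbonyl member one of -77.5 kcal/mol: the ethoxycarbonyl member is lower in reaction energy by 2.1 kcal/mol.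

At B3LYP-D3(BJ)/def2-TZVP the reaction energy of the 3-pyridyl member is -67.1 kcal/mol and that of the ethoxycarbonyl member -69.1 kcal/mol: the ethoxycarbonyl member is lower in reaction energy by 2.0 kcal/mol.

The difference, the ethoxycarbonyl member's reaction energy less the 3-pyridyl member's, is what a formal exchange would cost or give: the ethoxycarbonyl member's reaction forwards together with the 3-pyridyl member's backwards.

The shifts from B3LYP-D3(BJ)/def2-SVP to B3LYP-D3(BJ)/def2-TZVP are +8.3 kcal/mol (the 3-pyridyl member) and +8.4 kcal/mol (the ethoxycarbonyl member); the difference reads -2.1 kcal/mol at B3LYP-D3(BJ)/def2-SVP and -2.0 kcal/mol at B3LYP-D3(BJ)/def2-TZVP and so changes by 0.1 kcal/mol.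

Within the class (697 counted pairs from 504 reactions), the median sizes are 8.3 kcal/mol for the shift of a reaction energy and 0.5 kcal/mol for the change of a difference; in eight pairs out of ten the change stays at 0.9 kcal/mol or less; a lower member is named at B3LYP-D3(BJ)/def2-SVP in 438 pairs; at B3LYP-D3(BJ)/def2-TZVP that member stays lower in 390, gives way in none, and the call is too close in 48; this pair was itself counted for the class.

Looking ahead to the next pair of this class, take the difference at B3LYP-D3(BJ)/def2-TZVP to be its value at B3LYP-D3(BJ)/def2-SVP: within 0.9 kcal/mol of that value eight times out of ten; the ranking is kept in 390 of 438 ranked pairs; a difference changes by 0.5 kcal/mol in the median, a reaction energy on its own shifts by 8.3 kcal/mol: at least twice as much; the counts compare one setting with the other and give no verdict on either level.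

For this pair the rule is off by 0.1 kcal/mol, a miss within the 0.9 kcal/mol that covers eight pairs in ten; the ethoxycarbonyl member stays the lower member, at B3LYP-D3(BJ)/def2-SVP and at B3LYP-D3(BJ)/def2-TZVP.

How often such an estimate holds was counted on some computed cases of the class; for further cases it may hold less often.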